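`COC(=O)[N-:9][N+:8](C)=[CH2:5].COC(=O)OC[C:7]#[CH:1]>>COC(=O)OC[C:7]1=[CH:1][CH2:5][N:8](C)[N:9]1C(=O)OC`

`C[N+:8](=[CH2:5])[N-:9]C(=O)C(F)(F)F.COC(=O)OC[C:7]#[CH:1]>>COC(=O)OC[C:7]1=[CH:1][CH2:5][N:8](C)[N:9]1C(=O)C(F)(F)F`

One class holds both reactions shown: taken from left to right as drawn, either one is a 1,3-dipolar cycloaddition of an azomethine imine to an alkyne.

The single change between the two: the methoxy member has a methoxy group where the trifluoromethyl member has a trifluoromethyl group. On the left-hand side of each reaction stand two molecules. One is the azomethine imine, a three-atom chain: the methylene carbon C5 is double-bonded to N8, which carries a methyl group and a positive formal charge, and N8 is bonded to N9, which carries a negative formal charge and a carbonyl group. The other is the alkyne, the same molecule in both members: C1 is the terminal carbon, triple-bonded to C7, and C7 bears a methylene group linked through oxygen to a methyl carbonate. On the right-hand side of each reaction stands one molecule, a five-membered ring made of C1, C5, N8, N9 and C7, with neutral N8 and N9. Two bonds form, in both members: C5-C1 and N9-C7. No bond breaks as drawn. C5-N8 drops to a single bond, and C1-C7 drops to a double bond. The changed group sits on the carbonyl carbon bonded to N9, so it stands one atom away from N9, outside the reacting chain on the left-hand side and outside the ring on the right-hand side.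

Neither the kind of energy nor the medium changes: each number is an electronic reaction energy in the gas phase; the same structures, those optimised at B3LYP-D3(BJ)/def2-SVP, are used at both levels; lower means more negative or less positive, and a lower member is named only where the two differ by more than 1.0 kcal/mol; right-hand side less left-hand side, taken between the separate, relaxed molecules of the two sides: that is either member's reaction energy.

At B3LYP-D3(BJ)/def2-SVP the reaction energy of the methoxy member is -67.9 kcal/mol and that of the trifluoromethyl member -64.4 kcal/mol: a difference of 3.5 kcal/mol, and the methoxy member lies lower.

Taken at B3LYP-D3(BJ)/def2-TZVP, the reaction energy is -58.5 kcal/mol in the methoxy member's case and -54.5 kcal/mol in the trifluoromethyl member's, so that the methoxy member lies 4.0 kcal/mol lower.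

The trifluoromethyl member's reaction energy less the methoxy member's equals the energy of an exchange on paper, in which the trifluoromethyl member's reaction runs forwards and the methoxy member's backwards.

On going from B3LYP-D3(BJ)/def2-SVP to B3LYP-D3(BJ)/def2-TZVP the reaction energy of the methoxy member shifts by +9.4 kcal/mol, the one of the trifluoromethyl member by +9.9 kcal/mol; with its sign, the difference is +3.5 kcal/mol before and +4.0 kcal/mol after the change, 0.5 kcal/mol apart.

The count for this class covers 263 pairs built from 257 reactions: the median shift of a reaction energy is 9.1 kcal/mol in size, the median change of a difference 0.4 kcal/mol; eight in ten differences change by 0.8 kcal/mol or less; of 197 pairs with a lower member at B3LYP-D3(BJ)/def2-SVP, that member is still the lower at B3LYP-D3(BJ)/def2-TZVP in 189, the other one in none, and the call is too close in 8; this pair was itself counted for the class.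

Looking ahead to the next pair of this class, take the difference at B3LYP-D3(BJ)/def2-TZVP to be its value at B3LYP-D3(BJ)/def2-SVP: within 0.8 kcal/mol of that value eight times out of ten; the ranking is kept in 189 of 197 ranked pairs; single reaction energies are shifted at least twice as much, 9.1 kcal/mol against 0.4 kcal/mol in the median; the accuracy of either level is not what these counts test.

This pair: a change of 0.5 kcal/mol in the difference, within the 0.8 kcal/mol that covers eight pairs in ten; the methoxy member stays the lower member, at B3LYP-D3(BJ)/def2-SVP and at B3LYP-D3(BJ)/def2-TZVP.

How often such an estimate holds was counted on some computed cases of the class; for further cases it may hold less often.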